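What can be read from the drawing alone? The reactant is `C=[C:2]=[CH:8][C:4](C)(N)[CH:5]=O`. C4 is a quaternary carbon that carries a methyl group, an amino group, the formyl carbon C5 and the allene carbon C8. C8 is joined to C2, the middle carbon of the allene, and C2 holds a terminal methylene end. The product is `C=[C:2]([CH:5]=O)/[CH:8]=[C:4](/C)N`. There the formyl group stands on C2, and C4 keeps its methyl and amino groups. So C2-C5 forms and C4-C5 breaks. C4-C8 rises to a double bond, and C2-C8 drops to a single bond. The reacting atoms C2, C8, C4 and C5 make a ring of four atoms at the transition state.

What would someone say who had only these drawings? The forecaster reasoned that such a shift of a carbon group should be hard as an even, all-at-once event. It reasoned that the amino group, the methyl group and the neighbouring allene carbon should make the loosening at C4 cheap. The forecaster concluded that the departure of the formyl carbon from C4 would come first and that its attachment to C2 would come only afterwards. It pictured one saddle point in a stretched arrangement, with a path that would run in two recognisable stages. The forecaster judged that the product should be much the more stable side and that loosening should be the decisive event, so it expected an early transition state. Stretching the bond to the quaternary carbon was still expected to cost something.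

None of this can be weighed until the terms are fixed. On the bookkeeping of bonds, by bond order is meant the Wiberg bond order in the IAO basis, by charge the IAO charge. For the energies, barriers are counted from the minimum at the reactant end of the path; unless something else is named they are given in electronic energy, in the gas phase, at B3LYP-D3(BJ)/def2-SVP.

Where does the formyl carbon stand at the top of the path? The answer of the calculation is that at 41% of the stretch of the path in which the bonds change the electronic energy at B3LYP-D3(BJ)/def2-SVP in the gas phase is 48.4 kcal/mol above the minimum at the reactant end of the path, with C2-C5 at 2.14 Å (bond order 0.34), C4-C5 at 2.12 Å (0.27). How high is that top when it is stated as a barrier? The path itself has a 48.4 kcal/mol barrier in electronic energy above the minimum at the reactant end of the path at B3LYP-D3(BJ)/def2-SVP in the gas phase. A single-point energy on the same geometry yields a 54.7 kcal/mol barrier in electronic energy above the minimum at the reactant end of the path at ωB97M-V/def2-TZVP//B3LYP-D3(BJ)/def2-SVP in the gas phase. Regarding the height, the blind forecast of 32.0 kcal/mol for the barrier in electronic energy above the minimum at the reactant end of the path at B3LYP-D3(BJ)/def2-SVP in the gas phase lies 16.4 kcal/mol under the calculated value.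

Which of the changing bonds is the further changed there? At the transition state, C4-C5 is further along than C2-C5. Two markers give the sequence over the whole path: C4-C5 is half changed at 29% of the stretch of the path in which the bonds change, and C2-C5 is half changed at 51% of that stretch. As for the sequence, the blind forecast that C4-C5 would change before C2-C5 along the path holds: along the path C2-C5 lags behind C4-C5.

Where on the path does the saddle point belong? The forecast that the transition state would be early does not hold: judged by how far the bond changes have come, the transition state is central. And on the number of stages, the forecast that the path would run in two stages does not hold: the path has a single stage.

What remains to be checked is the product end, where the formyl carbon has to be looked for at C2: at 98% of the stretch of the path in which the bonds change the electronic energy at B3LYP-D3(BJ)/def2-SVP in the gas phase is 1.6 kcal/mol above the minimum at the reactant end of the path, with C2-C5 at 1.52 Å (bond order 0.94), C4-C5 at 2.73 Å (0.03).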